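The bonds to be made and broken are read from the labelled reaction `C=C[S:3]C.C[C:5](=[O:2])[O:6][OH:8]>>C=C[S@:3](C)=[O:8].C[C:5]([OH:2])=[O:6]`: S3-O8 and H8-O2 form, while O8-H8 and O8-O6 break. The step drawn here, read from left to right, is an oxidation of a sulfide or thiophene at sulfur by a peracid. The sulfide, methyl vinyl sulfide, `C=C[S:3]C`, has S3 between two carbon groups, a methyl group on one side and a vinyl group on the other, and S3 bears no oxygen. The peracid, peracetic acid, `C[C:5](=[O:2])[O:6][OH:8]`, has C5 as its acyl carbon: C5 bears a methyl group, a double bond to O2 and a single bond to O6. O6 is joined to O8, and O8 ends the chain and bears H8. O8 is the atom that passes to sulfur: its bonds to O6 and to H8 both break, and S3 takes it as a new neighbour. H8 ends on O2, the atom drawn as the carbonyl oxygen of the peracid. O6 stays on C5. At C5, the C5-O2 bond drops to a single bond and the O6-C5 bond rises to a double bond. The sulfur product, `C=C[S@:3](C)=[O:8]`, is methyl vinyl sulfoxide: new in it is the S3-O8 bond, drawn as a double bond, and S3 is drawn as a stereocentre of one defined configuration. The other product, `C[C:5]([OH:2])=[O:6]`, is acetic acid, with O2 as its hydroxyl oxygen and O6 as its carbonyl oxygen. The vinyl group and the two methyl groups carry no labels and keep their bonds as drawn. Electronic energies in the gas phase, barriers from the separated molecules; both levels on geometries from B3LYP-D3(BJ)/def2-SVP. From B3LYP/def2-SVP to B3LYP-D3(BJ)/def2-SVP this step's barrier goes from 12.4 kcal/mol to 9.2 kcal/mol: by -3.2 kcal/mol. The class's own record, 68 steps computed alike: a median move of -3.8 kcal/mol, eight of ten from -5.6 kcal/mol to -3.2 kcal/mol: this step lies at the upper edge of that span. The barrier at B3LYP/def2-SVP with the class's median added came within 1.8 kcal/mol of the barrier at B3LYP-D3(BJ)/def2-SVP in eight of ten or more of these steps: allow for as much on a next step of the class. For this step the sum is 8.6 kcal/mol and the barrier at B3LYP-D3(BJ)/def2-SVP 9.2 kcal/mol: 0.6 kcal/mol apart, within the allowance; without the median added the miss is 3.2 kcal/mol; this step is itself among the 68 steps counted.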